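Bonds to make and break in `C[C:1](=[CH2:2])[CH-:7][N+:8]#[C:6]c1ccc(F)cc1>>C[C:1]1=[CH:7][N:8]=[C:6](c2ccc(F)cc2)[CH2:2]1`: C6-C2 forms, and it is the one new bond as drawn; none is lost outright, and the other changes are changes of bond order. The step drawn here, read from left to right, is a 1,5-electrocyclisation of a C-vinyl nitrile ylide. Reactant first. C2 is a terminal methylene end, double-bonded to C1. C1 carries a methyl group and is joined by a single bond to C7. C7 bears one hydrogen and the formal negative charge, and it is bonded to N8, which bears the formal positive charge. N8 is triple-bonded to C6, and C6 carries the para-fluorophenyl group. That makes an open chain of five atoms, with C2 and C6 at its two ends. In the step, C1-C2 drops to a single bond, C7-C1 rises to a double bond, and C6-N8 drops to a double bond. The product is a neutral five-membered ring with one nitrogen, closed by the new C6-C2 bond: C2 is now a ring methylene between C1 and C6, and neither C7 nor N8 carries a formal charge any more. One level throughout, B3LYP-D3(BJ)/def2-SVP, gas phase, geometries and harmonic frequencies included; in this class one molecule passes through the saddle point; each barrier is taken from the reactant at its lowest located minimum. At absolute zero the vibrations still hold energy, the zero-point energy; its change up to the saddle point corrects the electronic barrier. A barrier of 12.4 kcal/mol with zero-point energy stands beside this step's electronic barrier of 12.8 kcal/mol: the correction is -0.4 kcal/mol. -0.4 kcal/mol is the median correction over 145 of the class's steps, and -0.6 kcal/mol to -0.2 kcal/mol holds four in five of them; the step told here lies inside that range. The class's lesson for a further step: electronic barrier less 0.4 kcal/mol for the barrier with zero-point energy; a margin of 0.2 kcal/mol covered at least four in five counted steps. For this step the median correction gives 12.4 kcal/mol, the computed barrier 12.4 kcal/mol: a gap of 0.0 kcal/mol, inside the margin.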